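Take the reaction as drawn, `c1cc[c:4]([O:1]/[CH:9]=[N:3]/C2CC2)cc1>>c1cc[c:4]([N:3](C2CC2)[CH:9]=[O:1])cc1`, and begin with the groups at the reacting atoms. As drawn, from left to right, this step is a Chapman rearrangement. What do you see on the left? You see a phenyl ring whose carbon C4 carries O1, and O1 is joined to C9, a carbon with one hydrogen. C9 is doubly bonded to N3, and N3 carries a cyclopropyl group; the molecule is an imidate. What do you see on the right? You see a formamide: N3 carries three groups, namely the phenyl ring through C4, the cyclopropyl group, and C9, which now has a double bond to O1. Which bonds change? C4-N3 forms and C4-O1 breaks. O1-C9 rises to a double bond, and C9-N3 drops to a single bond. Where does the new bond lie in the reactant? Walk along the chain from C4 through O1 and C9 to N3: C4-N3 joins the two ends of that chain. The zero of every barrier is the reactant at its lowest located minimum; the geometries are those optimised in the gas phase, and a solvent model enters by single-point energies on them; the barriers told here are electronic energies, all at B3LYP-D3(BJ)/def2-SVP. This step has a barrier of 46.5 kcal/mol in the gas phase and one of 44.0 kcal/mol in a conductor-like polarizable continuum model of acetonitrile, a shift of -2.5 kcal/mol with the change of medium. Across the 151 steps counted in this class, the median of the shifts is -2.1 kcal/mol, and -3.5 kcal/mol to -1.1 kcal/mol is the span of eight in ten; this step belongs to those counted and lies within that span. If a further step of this class is in question, the barrier in the conductor-like model of acetonitrile is estimated as the one in the gas phase less 2.1 kcal/mol, in most cases within 1.4 kcal/mol (so far does the span reach from its median); what the margin covers is the shift's spread among the counted steps, not a model's error; the margin of this class is larger than half of its median shift (1.4 kcal/mol against 2.1 kcal/mol): in eight of ten counted steps the barrier shifts the same way, by -3.5 kcal/mol at one end and -1.1 kcal/mol at the other. For the step at hand, 46.5 kcal/mol less 2.1 kcal/mol gives 44.4 kcal/mol; the calculation in the conductor-like model of acetonitrile gives 44.0 kcal/mol, so that 0.4 kcal/mol lies between the two, inside the margin; had nothing been taken off, 2.5 kcal/mol would lie between the two.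

How often such an estimate holds was counted on some computed cases of the class; for further cases it may hold less often.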